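A: The forecaster had the structures, the bonds that change, the level, the medium and the question, and it saw no number of the calculation.

B: What was in front of it?

A: This reaction: `[N+]([O-])(=O)c1ccc(cc1)-n1nnc(c1C)C(N/N=C/c1c(-c2ccccc2)n[nH][c:9]1[Cl:6])=O.[NH:1]1CCCC1>>[O-][N+](c1ccc(-n2nnc(C(=O)N/N=C/c3c(n[nH][c:9]3[NH+:1]3CCCC3)-c3ccccc3)c2C)cc1)=O.[Cl-:6]`

B: And how do you name it?

A: What happens here is an attack by a neutral amine on a heteroaryl carbon that carries chlorine.

B: Which atoms matter?

A: The pyrrolidine brings N1 and the substrate brings C9. The ring that bears the chlorine has five atoms, two of them nitrogen. C9-N1 forms and C9-Cl6 breaks. H1 stays on N1 in the product, an ammonium cation that stands beside a chloride anion.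

B: How did the forecaster reason toward a barrier?

A: The forecaster reasoned that all of the charge separation must be paid for in the gas phase. It expected that cost to dominate the barrier. The forecaster judged the electron-rich pyrazole a poor partner. It thought the hydrazone the only real acceptor. It thought the nitrophenyl triazole too remote to do much.

B: Would a stable addition intermediate form?

A: The forecaster thought one unlikely. It expected chloride to depart as the new bond forms.

B: And the two bonds in that picture?

A: The forecaster reasoned that the ammonium nitrogen must be tightly bound for the ring to tolerate the charge. It expected a late transition state, with C9-N1 well developed and C9-Cl6 clearly stretched.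

B: Then to the calculation. What stands behind its numbers?

A: Barriers start from the two partners' complex, in gas-phase electronic energy. The neural network potential OrbMol v2 produced the geometries and energies.

B: What does the step as a whole come to?

A: The computation finds a -19.6 kcal/mol reaction energy from the first minimum to the last, where the products remain together as an ion pair.

B: How high is the climb?

A: Here the computed step shows a 24.3 kcal/mol barrier. The blind guess of 40.0 kcal/mol for the barrier lay 15.7 kcal/mol too high. A single conformer and arrangement of the partners was followed, and a lower one is not ruled out.

B: Now the geometry, with C9-N1 as the opening question.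

A: Bond orders (Wiberg) and charges stem from GFN2-xTB. For comparison, the optimised structures have C9-N1 at 1.43 Å at the end of the path. The saddle point has C9-N1 measuring 1.81 Å in the transition structure. The forecast of 1.70 Å for C9-N1 came out 0.11 Å too short.

B: What of the hydrogen on N1?

A: That same structure shows N1-H1 with a bond order of 0.94, and beside it stands C9-N1 with a bond order of 0.49.

B: And the bond to chlorine?

A: The substrate shows C9-Cl6 of length 1.70 Å at the path's start. In the calculation the saddle point has C9-Cl6 with a bond order of 0.89 at the saddle, and the optimised geometry shows C9-Cl6 of length 1.80 Å at the saddle. The forecast of 2.30 Å for C9-Cl6 came out 0.50 Å too long. The potential imitates ωB97M-V with def2-TZVPD. To match DFT on steps of this kind, the energy of the saddle point was lowered by three tenths of a kcal/mol.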